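Which bonds change in this step, `[CH3:8][OH:5].CC(C)(C)C/[CH:2]=[N:7]/C>>[CH2:8]=[O:5].CC(C)(C)C[CH2:2][NH:7]C`, and what stands on each side of it?

Start with the groups at the reacting atoms. In the alcohol `[CH3:8][OH:5]`, C8 bears three hydrogens, H8 among them, and O5 bears H5. In the imine `C/[N:7]=[CH:2]/CC(C)(C)C`, C2 bears one hydrogen and a methylene group that leads on to a tert-butyl group, N7 bears a methyl group, and C2 and N7 are joined by a double bond.

As drawn, from left to right, this step is an uncatalysed transfer of two hydrogens from an alcohol to an imine.

Now the two hydrogens. H8 leaves C8 and passes to C2: the H8-C8 bond breaks and the H8-C2 bond forms. H5 leaves O5 and passes to N7: the O5-H5 bond breaks and the H5-N7 bond forms. C8-O5 rises to a double bond, and C2-N7 drops to a single bond. The two reactants are separate molecules as drawn, and so are the two products, and no atom on either side is drawn with a formal charge. One product is formaldehyde, `[CH2:8]=[O:5]`, with two hydrogens on C8 and no hydrogen on O5. In the other, the amine `C[NH:7][CH2:2]CC(C)(C)C`, C2 bears two hydrogens and the chain to the tert-butyl group, and N7 bears C2, its methyl group and the former H5.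

Both levels are run on one set of geometries, from B3LYP-D3(BJ)/def2-SVP; the energies are electronic, in the gas phase; a reaction energy is the difference between the separate, relaxed molecules of the two sides. For this step the calculation gives a reaction energy of 3.7 kcal/mol at M06-2X/def2-TZVP and of 2.5 kcal/mol at ωB97M-V/def2-TZVP, a shift of -1.2 kcal/mol. Within the class, over 168 counted steps, shifts run from -1.6 kcal/mol to -0.9 kcal/mol in eight cases of ten, with a median of -1.2 kcal/mol; this step, one of those counted, lies inside that span. Given a further step of the class, take 1.2 kcal/mol off its reaction energy at M06-2X/def2-TZVP to estimate the one at ωB97M-V/def2-TZVP, allowing 0.4 kcal/mol, that span's farthest reach from its median; the margin tells how well the one level can stand in for the other in this class, not how accurate either is. On this step 3.7 kcal/mol less 1.2 kcal/mol gives 2.5 kcal/mol, which is the value computed at ωB97M-V/def2-TZVP to the tenth.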